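How much of the new ring exists at the transition state of the step `c1ccc([C:8]#[N+:7][CH2-:6])cc1.C1CC1[N:1]=[CH2:4]>>c1ccc([C:8]2=[N:7][CH2:6][N:1](C3CC3)[CH2:4]2)cc1`? As drawn, from left to right, this step is a 1,3-dipolar cycloaddition of a nitrile ylide to an imine. Partner A is `[CH2-:6][N+:7]#[C:8]c1ccccc1`, which bears C6, N7 and C8, and partner B is `[CH2:4]=[N:1]C1CC1`, which bears N1 and C4. In partner A, C8 bears the phenyl group and is joined to N7 by a triple bond; N7 carries the formal positive charge, and C6, a methylene end, carries the formal negative charge. In partner B, N1 bears the cyclopropyl group and is doubly bonded to C4, the other methylene end. Two bonds form, C8-C4 and C6-N1, while C4-N1 drops to a single bond and N7-C8 drops to a double bond. The drawn product contains every atom of both partners in a new five-membered ring, with the phenyl group and the cyclopropyl group as its substituents.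

What does the structure at the top of the path look like? The calculation locates a saddle point with a single imaginary frequency of 292i cm-1. The optimised structure has 2.28 Å for C8-C4 and 2.40 Å for C6-N1 at the transition state. The finished ring has C8-C4 at 1.52 Å at the product end of the path and C6-N1 at 1.46 Å. Do the two new bonds develop as one event, or does the path pass through separate stages? Along the path C8-C4 and C6-N1 change together, and the path runs in one stage. How far have they come? The bond orders are of Wiberg's kind, in the IAO basis and the charges are IAO charges, at B3LYP-D3(BJ)/def2-SVP. C8-C4 stands at 30% of its change in bond order at the transition state, and C6-N1 stands at 22% of its change in bond order. On average the two forming bonds stand at 26% of their change in bond order. The bonds already present in the partners carry a C4-N1 bond order of 1.67 and a C6-N7 bond order of 1.52. This is an early transition state.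

Which partner gives electrons to the other? For the frontier orbitals, the gap from the HOMO of partner A to the LUMO of partner B at B3LYP-D3(BJ)/def2-SVP, 5.0 eV, and the gap from the HOMO of partner B to the LUMO of partner A at B3LYP-D3(BJ)/def2-SVP, 5.0 eV, are about the same. On partner A, the path runs from a charge of -0.28 e on C6 at the reactant end of the path to a charge of -0.17 e on C6 at the transition state. The second reacting carbon of that partner runs from a charge of -0.09 e on C8 at the reactant end of the path to a charge of 0.01 e on C8 at the transition state. On partner B, the path runs from a charge of -0.10 e on C4 at the reactant end of the path to a charge of -0.14 e on C4 at the transition state. Its nitrogen runs from a charge of -0.25 e on N1 at the reactant end of the path to a charge of -0.31 e on N1 at the transition state.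

How high is the saddle point, and where does the step end? For the answer, what follows is electronic energy at ωB97M-V/def2-TZVP on geometries from B3LYP-D3(BJ)/def2-SVP in the gas phase, with each barrier counted from the separated molecules, wherever nothing else is named. The calculation gives a 6.9 kcal/mol barrier at ωB97M-V/def2-TZVP//B3LYP-D3(BJ)/def2-SVP in the gas phase, in electronic energy, above the separated molecules. The step ends with a -69.5 kcal/mol reaction energy at ωB97M-V/def2-TZVP//B3LYP-D3(BJ)/def2-SVP in the gas phase, in electronic energy, between the separate, relaxed molecules of the two sides.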